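What is the gap between this step's barrier in two kinds of calculation on one set of geometries, and what do I allow for on a next step of its kind?

Look at the groups on the reacting atoms in the drawing, `CC(C)[n:7]1[n:8][n:6][c:5](C(F)(F)F)[n:2]1>>CC(C)[N-:7][N+:2]#[C:5]C(F)(F)F.[N:8]#[N:6]`: an isopropyl group sits on N7 and a trifluoromethyl group on C5. As drawn, from left to right, this step is a loss of dinitrogen from a 2,5-disubstituted tetrazole to a nitrile imine.

Let us go through the reactant slowly. It is a five-membered ring of four nitrogens and one carbon. Going round it, N7 is bonded to N8 and to N2, N8 to N6, N6 to C5, and C5 to N2. C5 therefore lies between N6 and N2, and N2 lies between C5 and N7. The atoms N2, N6 and N8 carry no substituent: each is a bare ring nitrogen. The isopropyl group joins N7 through the carbon that carries two methyl groups. The trifluoromethyl group joins C5 through its own carbon, which bears three fluorines.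

Two ring bonds break in this step: C5-N6 and N7-N8. That cuts the ring into two fragments, one of N8 and N6, the other of N7, N2 and C5. The fragment of N8 and N6 is dinitrogen, with N8-N6 drawn as a triple bond and nothing else on either atom. The other fragment is an open chain: N2 bears a positive formal charge and a triple bond to C5, and N7 bears a negative formal charge beside its isopropyl group. The chain is neutral overall, and C5 keeps its trifluoromethyl group.

The geometries come from B3LYP-D3(BJ)/def2-SVP; the barriers, electronic energies in the gas phase, count from the minimum at the reactant end of the path. At B3LYP-D3(BJ)/def2-SVP this step's barrier is 45.7 kcal/mol, at B3LYP-D3(BJ)/def2-TZVP 42.1 kcal/mol: a move by -3.6 kcal/mol. In its class, 40 steps computed alike, the same change comes to -3.4 kcal/mol in the median and to between -3.6 kcal/mol and -3.3 kcal/mol in eight of ten: this step lies at the lower edge of that span. Add the class's median to a barrier at B3LYP-D3(BJ)/def2-SVP: in eight of ten or more of these steps the sum lay within 0.2 kcal/mol of the barrier at B3LYP-D3(BJ)/def2-TZVP; on a next step of the class allow for as much. Held against this step: the sum, 42.3 kcal/mol, lies 0.2 kcal/mol from the barrier at B3LYP-D3(BJ)/def2-TZVP, 42.1 kcal/mol: inside the allowance.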